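`O=[N+]([O-])c1ccccc1-c1sc2ccccc2c1[CH:6]=[O:5].[RuH2:1]<-1<-2(<-[C-]#[O+])<-[NH:3](CC[P]1(C)C)CC[P]2(C)C`

Both sides of this step keep the benzothiophene, a benzene ring fused to a thiophene, with the aldehyde carbon C6 on a thiophene carbon and the ortho-nitrophenyl group on the next carbon along, beside the sulfur. They also keep the other hydride on Ru1. Read the aldehyde and the ruthenium dihydride on the left, the alkoxide and the ruthenium cation on the right: `O=[N+]([O-])c1ccccc1-c1sc2ccccc2c1[CH:6]=[O:5].[RuH2:1]<-1<-2(<-[C-]#[O+])<-[NH:3](CC[P]1(C)C)CC[P]2(C)C>>O=[N+]([O-])c1ccccc1-c1sc2ccccc2c1[CH2:6][O-:5].[RuH+:1]<-1<-2(<-[C-]#[O+])<-[P](CC[NH:3]1CC[P]2(C)C)(C)C`

What happens here is the shift of a hydride from a pincer complex of ruthenium to a carbonyl group, as far as the ion pair. In the starting complex Ru1 carries carbon monoxide and an amine pincer with two dimethylphosphino arms. The neural network potential OrbMol v2 yielded both geometries and energies. The two molecules form one complex at the start. As drawn, C6-H1 forms, and Ru1-H1 breaks.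

The forecaster saw the structures, the type of step, the method and a remark on the start, but no number. The forecaster judged H1 strongly hydridic, with the amine and phosphine arms pushing electrons onto the metal and only the carbon monoxide drawing some density back. It reasoned that the nitroaryl neighbour made C6 fairly electrophilic, though that group added some crowding beside the carbon. It expected H3 on N3 to hold O5 already at the start, and expected that hold to tighten as charge built on O5, which would give the saddle point real support and make the transfer easy. It reasoned that separating charge was costly in the gas phase, but that here the ions stayed in contact, with O5 held by H3 and lying beside the electron-poor metal and its open site. It weighed the lost Ru1-H1 bond and carbonyl pi bond against the new C6-H1 bond and the pull between the ions, and it placed the end slightly above the start. It expected an early and fairly flat saddle point, with Ru1-H1 stretched only a little and C6-H1 still long.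

Now to what the calculation found. No bond lengths are given for the start and the end, as too few were checked. How far has the hydride travelled at the top? At the top C6-H1 stands at 1.65 Å, and Ru1-H1 is 1.75 Å at the top. The guess for C6-H1 in the transition structure, 1.66 Å, came out 0.01 Å too long, and for Ru1-H1 at the transition state the guess was 1.79 Å, 0.04 Å too long. At the top the angle Ru1-H1-C6 comes to 140°. What of the carbonyl itself? At the top O5-C6 comes to 1.24 Å. And what is the pincer nitrogen doing with its hydrogen? At the top O5···H3 measures 1.94 Å, and at the top N3-H3 is 1.03 Å. The angle N3-H3-O5 is 145° at the top, and Ru1-N3 measures 2.18 Å at the top. H3 stays on N3, and at the end it holds O5 in an ion pair, and its own move was not followed. The drawing leaves it out, but at the end H1 is still held by Ru1 as well.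

Now to the energies. OrbMol v2 was fitted to ωB97M-V/def2-TZVPD; a small network taught at that level on like steps corrected its electronic energies. Zero-point energy is missing from the electronic energies, while a hydrogen moves in this step. Barriers count from the first minimum, in gas-phase electronic energy. The hydride shift costs an activation barrier of 3.3 kcal/mol. Just one starting conformer and arrangement of the partners was followed. The guess for the barrier, 7.0 kcal/mol, came out 3.7 kcal/mol too high. Counted from the start, the final form is 1.3 kcal/mol lower. That leaves 4.6 kcal/mol for the reverse step. The forecast of 3.0 kcal/mol for the end minus the start came out 4.3 kcal/mol too high.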